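I start with the drawing: `c1cc(-c2c[cH:9][cH:3][cH:5][c:11]2[O:4][CH2:6][CH:7]=[CH2:2])co1>>C1=C(c2ccoc2)[C:11](=[O:4])[C@H:5]([CH2:2][CH:7]=[CH2:6])[CH:3]=[CH:9]1`. O4 sits on ring carbon C11 and carries the allyl chain C6, C7, C2. C5 stands next to C11 and carries a hydrogen. The furanyl group sits on the other ring carbon next to C11, away from C5. I commit to the changes. C5-C2 forms and O4-C6 breaks. C11-O4 gains double-bond character, C6-C7 rises to a double bond, C7-C2 drops to a single bond and C3-C9 rises to a double bond. As drawn, from left to right, this step is a Claisen-type [3,3]-sigmatropic rearrangement of an allyl vinyl or allyl aryl ether, sulfide or amine. The saddle point I am asking about has the boat shape.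

What would a forecaster make of this from the structures alone? The forecaster reasoned that the step would cost the ring its aromatic sextet. The forecaster expected an uphill step. The new carbonyl and the conjugation of the furanyl group should only partly repay that loss. The forecaster reasoned that the ring would give up its sextet partway along the path with the new bond to C5 still weak. The boat should lie above the chair. The forecaster thought the furanyl group would perturb the barrier only mildly.

Now I need a number, and a convention for it. Energies are given in electronic energy at ωB97M-V/def2-TZVP//B3LYP-D3(BJ)/def2-SVP in the gas phase and a barrier is counted from the reactant at its lowest located minimum, unless something else is named. The calculation arrives at a barrier of 42.5 kcal/mol in electronic energy above the reactant at its lowest located minimum at ωB97M-V/def2-TZVP//B3LYP-D3(BJ)/def2-SVP in the gas phase. The blind forecast of 39.0 kcal/mol for the barrier in electronic energy above the reactant at its lowest located minimum at ωB97M-V/def2-TZVP//B3LYP-D3(BJ)/def2-SVP in the gas phase was 3.5 kcal/mol too low.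

I keep the saddle point and change the kind of energy. With zero-point energy I get a barrier of 40.5 kcal/mol in electronic energy with zero-point energy above the reactant at its lowest located minimum at ωB97M-V/def2-TZVP//B3LYP-D3(BJ)/def2-SVP in the gas phase. The enthalpy of activation is the enthalpy difference between the saddle point and the reactant, which takes in zero-point and thermal terms and leaves out any entropy term. Here the calculation has a barrier of 40.4 kcal/mol in enthalpy above the reactant at its lowest located minimum at ωB97M-V/def2-TZVP//B3LYP-D3(BJ)/def2-SVP in the gas phase. Free energy comes next, and the harmonic treatment yields a barrier of 41.4 kcal/mol in free energy (harmonic, 1 atm) above the reactant at its lowest located minimum at ωB97M-V/def2-TZVP//B3LYP-D3(BJ)/def2-SVP in the gas phase. Treating the low modes differently gives a barrier of 41.0 kcal/mol in free energy (low modes after Grimme, 1 atm) above the reactant at its lowest located minimum at ωB97M-V/def2-TZVP//B3LYP-D3(BJ)/def2-SVP in the gas phase.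

Now I hold the geometries and change the level. On the geometries optimised at B3LYP-D3(BJ)/def2-SVP, the saddle point's and those of the minima on both sides, the barrier in electronic energy above the reactant at its lowest located minimum in the gas phase comes to 34.5 kcal/mol at B3LYP-D3(BJ)/def2-SVP, 32.7 kcal/mol at B3LYP-D3(BJ)/6-31G(d), 44.0 kcal/mol at M06-2X/6-31G(d), 37.1 kcal/mol at PBE0-D3(BJ)/def2-TZVP and 42.5 kcal/mol at ωB97M-V/def2-TZVP.

Solvent comes last, with one continuum. The barrier, counted from the reactant at its lowest located minimum, falls by 1.2 kcal/mol on the way from the gas phase into a conductor-like polarizable continuum model of acetonitrile, at B3LYP-D3(BJ)/def2-SVP, in electronic energy.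

Where does the step lead? The path closes with a reaction energy of 8.3 kcal/mol in electronic energy between the minima at the two ends of the path at ωB97M-V/def2-TZVP//B3LYP-D3(BJ)/def2-SVP in the gas phase. On the reaction energy, the blind forecast of 9.0 kcal/mol for the reaction energy in electronic energy between the reactant and the product, each at its lowest located minimum at ωB97M-V/def2-TZVP//B3LYP-D3(BJ)/def2-SVP in the gas phase was 1.2 kcal/mol too high, which counts as a hit.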